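`CC(=O)/[CH:1]=[N+:9](/C)[O-:3].NC(=O)[CH:5]=[CH2:8]`

Two bonds have to be made: C1-C5 forms, and O3-C8 forms. No bond is broken outright, but the drawn structures show what pays for the new ones. C1-N9 drops to a single bond, and C5-C8 drops to a single bond. That is all that can be read off the drawing, and a sceptic wants to know what it leaves open.

The starting materials are `CC(=O)/[CH:1]=[N+:9](/C)[O-:3]` and `NC(=O)[CH:5]=[CH2:8]`. In the nitrone, C1 carries an acetyl group, N9 carries a methyl group and a formal positive charge, and O3 carries the formal negative charge. In the acrylamide, C5 bears the amide group and C8 is the methylene end. The product is `CC(=O)[C@@H:1]1[N:9](C)[O:3][CH2:8][C@H:5]1C(N)=O`, a ring of five atoms as drawn, in which C1 is joined to C5 and O3 to C8. The reacting atoms C1, N9, O3, C8 and C5 form a ring of five atoms at the transition state, and its shape is endo.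

What remains to be asked? Where do the four atoms of the two new bonds stand at the beginning of the stretch in which the bonds change, and what has been paid in energy there? Where on that stretch does the transition state lie, and how high is it? Do the bond changes come in one stage or in several? And what is left to do at the product end?

Two conventions must be fixed, or none of the numbers means anything. On the energies, energies are given in electronic energy at B3LYP-D3(BJ)/def2-SVP in the gas phase, unless something else is named, and a barrier is counted from the complex of the two partners. On the bonds, by bond order is meant the Wiberg bond order in the IAO basis.

Now the reactant end, with an eye on the two distances that have to close. In the calculation, 3% into the stretch of the path in which the bonds change, the electronic energy at B3LYP-D3(BJ)/def2-SVP in the gas phase stands at 4.1 kcal/mol above the complex of the two partners; C1-C5 is 2.77 Å long (bond order 0.04), O3-C8 is 2.46 Å long (0.08).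

The next thing to know is the number of stages on the way. Here along the path the bonds change in one stage. Each new bond has its own mark of progress: C1-C5 is half changed at 63% of the stretch of the path in which the bonds change, and O3-C8 is half changed at 53% of that stretch.

Then the position of the top. On this path the transition state comes at 53% of that stretch, and judged by how far the bond changes have come, the transition state is central. At that place the optimised path has this: 53% into the stretch of the path in which the bonds change, the electronic energy at B3LYP-D3(BJ)/def2-SVP in the gas phase stands at 15.2 kcal/mol above the complex of the two partners; C1-C5 is 2.22 Å long (bond order 0.35), O3-C8 is 1.91 Å long (0.48).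

How high is that as a barrier, and does the number depend on one method alone? The geometry's own level yields a 15.2 kcal/mol barrier in electronic energy above the complex of the two partners at B3LYP-D3(BJ)/def2-SVP in the gas phase. A second look at the same geometries returns a 15.9 kcal/mol barrier in electronic energy above the complex of the two partners at ωB97M-V/def2-TZVP//B3LYP-D3(BJ)/def2-SVP in the gas phase.

Last, the product end, where the question is what the two new bonds and the energy look like when the stretch is all but over. The computed path shows that 99% into the stretch of the path in which the bonds change, the electronic energy at B3LYP-D3(BJ)/def2-SVP in the gas phase stands at 9.6 kcal/mol below the complex of the two partners; C1-C5 is 1.67 Å long (bond order 0.86), O3-C8 is 1.47 Å long (0.92).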